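Look at the groups around the reacting atoms in this drawing: `CN1[CH2:6][C:1](c2cccc(Cl)c2)=[C:3](C)[CH2:7]1>>Cn1[cH:6][c:1](-c2cccc(Cl)c2)[c:3](C)[cH:7]1.[H][H]`. As drawn, from left to right, this step is a loss of dihydrogen from a five-membered ring (a 1,4-elimination across the ring). What does the ring of the reactant hold? The ring has five members: one nitrogen and four carbons. Start at the ring nitrogen, which carries a methyl group. It is bonded to two methylene carbons, C6 and C7. C6 is joined to C1, C7 is joined to C3, and C1 and C3 are linked to each other by the one double bond of the ring. What do those two doubly bonded carbons carry? C1 bears a phenyl ring with a chlorine at its meta position, and C3 bears a methyl group. Each methylene carbon holds two hydrogens, and one on each is named here after its carbon: H6 on C6 and H7 on C7.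

Which bonds to hydrogen change? H6-C6 breaks, and C7-H7 breaks. These two hydrogens are joined by one new bond, H6-H7, which gives dihydrogen, `[H][H]`. And what happens in the ring? C6-C1 rises to a double bond, C3-C7 rises to a double bond, and C1-C3 drops to a single bond. The methyl group on the nitrogen, the chlorophenyl group on C1 and the methyl group on C3 stay in place as drawn. In the ring product, `C[c:3]1[cH:7]n(C)[cH:6][c:1]1-c1cccc(Cl)c1`, C6 and C7 each bear one hydrogen beside a new double bond.

In this class one molecule passes through the saddle point; level, geometries and harmonic frequencies: B3LYP-D3(BJ)/def2-SVP, gas phase; both barriers count from the reactant at its lowest located minimum. The energy that vibrations keep at absolute zero, the zero-point energy, differs between starting point and saddle point: that difference is added. In electronic energy 45.6 kcal/mol, with zero-point energy 41.0 kcal/mol: this reaction's correction comes to -4.6 kcal/mol. In the 159 reactions counted for this class the median correction is -4.6 kcal/mol, four in five from -5.1 kcal/mol to -4.5 kcal/mol. What to try on a further reaction of the class: take off 4.6 kcal/mol, allow a margin of 0.5 kcal/mol; at least four cases in five stayed inside that. 45.6 kcal/mol less 4.6 kcal/mol leaves 41.0 kcal/mol; computed: 41.0 kcal/mol; the gap, 0.0 kcal/mol, lies inside the margin.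

How often such an estimate holds was counted on some computed cases of the class; for further cases it may hold less often.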